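When a five-membered ring gives up carbon monoxide, which path has the smaller barrier: the one to the Z-alkene or the one to the E-alkene?

Let us put the molecule on the board. The reactant `CCC1=C[C@@H](C)C(=O)C1` is a five-membered ring ketone, and with labels we write it `CC[C:6]1=[CH:7][C@@H:1](C)[C:5](=[O:4])[CH2:2]1`. Walking round the ring, we meet C1, which bears a methyl group and a hydrogen. Next comes the carbonyl carbon C5 with its oxygen O4, then the methylene carbon C2, then C6 with the ethyl group, and then C7, which carries one hydrogen and is joined back to C1. C6 and C7 share the one carbon-carbon double bond of the ring, and C1 is drawn as a stereocentre.

Now we read off what has to happen. The two bonds that break are C1-C5 and C2-C5. C5 leaves with O4 as carbon monoxide, `[C-]#[O+]`, and C5-O4 rises to a triple bond. The carbons C2, C6, C7 and C1 stay behind as an open chain, and its bonding is rewritten: C1-C7 rises to a double bond, C6-C2 rises to a double bond, and C7-C6 drops to a single bond. The methyl group stays on C1 and the ethyl group stays on C6, while C2 becomes a methylene end of the diene. On the Z-alkene path the whole change reads `CC[C:6]1=[CH:7][C@@H:1](C)[C:5](=[O:4])[CH2:2]1>>CC[C:6](/[CH:7]=[CH:1]\C)=[CH2:2].[C-:5]#[O+:4]`.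

Where, then, is the fork? The bonds that change are the same on both paths, and the paths go by name. The Z-alkene path ends in `[CH2:2]=[C:6](/[CH:7]=[CH:1]\C)CC`, and the E-alkene path ends in `[CH2:2]=[C:6](/[CH:7]=[CH:1]/C)CC`. What differs is the drawn geometry about C1-C7 in the diene.

For the progress of bonds we agree that by bond order is meant the Wiberg bond order in the IAO basis, by charge the IAO charge, at B3LYP-D3(BJ)/def2-SVP. That leaves us three things to ask. How high does each transition state stand above the reactant? How far have C1-C5 and C2-C5 come at each transition state, and do they keep pace? And how do the two sides of the reaction compare once the molecules have parted?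

For the energies we agree that barriers are counted from the reactant at its lowest located minimum; unless something else is named they are given in electronic energy, in the gas phase, at ωB97M-V/def2-TZVP//B3LYP-D3(BJ)/def2-SVP. Both paths start from the one reactant, and in the calculation from the Z-alkene path to the E-alkene path the barrier in electronic energy above the reactant at its lowest located minimum at ωB97M-V/def2-TZVP//B3LYP-D3(BJ)/def2-SVP in the gas phase goes down by 5.0 kcal/mol, from 60.6 kcal/mol to 55.6 kcal/mol. The E-alkene path is favoured over the Z-alkene path, of the paths computed.

What sets the two transition states apart? We start with the two breaking bonds and the atoms that carry them. The two paths are about the same in the share of its change in bond order that C1-C5 has made, the share of its change in bond order that C2-C5 has made, the charge on C1, the charge on C2 and the charge on C5, all at the transition state. Turning to the E-alkene path on its own, at the E-alkene transition state, C1-C5 and C2-C5 are about equally far along.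

Then we go to the far end of each path, with the diene and carbon monoxide standing apart. Here the calculation finds that the reaction energy in electronic energy between the separate, relaxed molecules of the two sides at ωB97M-V/def2-TZVP//B3LYP-D3(BJ)/def2-SVP in the gas phase on the E-alkene path, 24.3 kcal/mol, is lower than that on the Z-alkene path, 27.2 kcal/mol.

One further view of the two barriers comes from the method that optimised the structures: the barrier in electronic energy above the reactant at its lowest located minimum at B3LYP-D3(BJ)/def2-SVP in the gas phase on the E-alkene path, 52.8 kcal/mol, is lower than that on the Z-alkene path, 57.4 kcal/mol.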